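For the step `C1COC([C:8](COC/[CH:6]=[CH:1]/[CH:3]=[CH2:7])=[CH2:5])O1>>C1COC([C@@:8]23COC[C@@H:6]2[CH:1]=[CH:3][CH2:7][CH2:5]3)O1`, how far along its path does the saddle point lie, and where does that place the step among others of its class?

C8 carries the substituents. It holds no hydrogen, and beside the methylene end C5 it bears a dioxolane ring, attached through the acetal carbon of that ring, and a methylene group that runs to the ether oxygen. The acetal carbon, with its two oxygens, stands directly next to C8. C5 has two hydrogens and a double bond to C8. At the other end of the chain, past the ether oxygen and a second methylene group, stands C6, which bears one hydrogen and that oxymethylene group. C6 is doubly bonded to C1, C1 is singly bonded to C3, and C3 is doubly bonded to C7, so the four carbons C6, C1, C3 and C7 make up a conjugated diene. C1 and C3 each carry one hydrogen, and C7 is a methylene end. The diene and the alkene C5-C8 belong to one molecule, joined by the three-atom chain of methylene, oxygen and methylene that runs from C8 to C6.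

As drawn, from left to right, this step is an intramolecular Diels-Alder reaction.

Two bonds form: C7-C5 forms between the two methylene ends, and C6-C8 forms between the carbon that bears the chain on the diene side and the carbon that bears the dioxolane ring. Of the four carbons that gain a new bond, C5 and C7 carry hydrogens alone beside their carbon neighbour, C6 carries the chain, and C8 carries the chain and the dioxolane ring. C5-C8 drops to a single bond. C1-C6 and C7-C3 each drop to a single bond, and C3-C1 rises to a double bond. The product is bicyclic: C8, C6, C1, C3, C7 and C5 make a six-membered ring with its one double bond between C1 and C3, and C8 and C6 with the chain make a five-membered ring that holds the ether oxygen. The two rings share C6-C8. In the product C8 is a quaternary carbon with four carbon substituents, the dioxolane ring among them, and C6 and C8 are both stereocentres as drawn.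

A bond's progress is the share made of its change in Wiberg bond order from end to end of the path; the energies, electronic, in the gas phase, at B3LYP-D3(BJ)/def2-SVP, count from the minimum at the reactant end of the path. The barrier comes to 15.6 kcal/mol, the reaction energy to -41.0 kcal/mol. The saddle point has C7-C5 at 2.20 Å (bond order 0.39) and C6-C8 at 2.34 Å (bond order 0.28).

At the saddle point the two forming bonds have come 33% of their way on the mean; its class, 166 steps computed alike, has a median of 35%, with eight of ten from 33% to 38%: this step lies at the lower edge of that span, within a point of its end. Cut in two at their median reaction energy, -36.3 kcal/mol, these steps part so: the more downhill half has its saddle points at a median of 34%, the other half at 37%: in this class the bonds have come less far at the saddle points of the more downhill steps; this step is of the more downhill half. Three classes, computed alike and ordered by their median reaction energies, each with that median and, behind it, the median of how far the bonds have come at its saddle points: this step's class, 166 steps: -36.3 kcal/mol, 35%; a loss of carbon dioxide from a beta-lactone ([2+2] cycloreversion to an alkene), 142 steps: -14.7 kcal/mol, 59%; a [1,5]-sigmatropic shift of a silyl group around a cyclopentadiene ring, 152 steps: +1.4 kcal/mol, 51%. A next step of this step's class has 3 points to allow for around the class's median: eight of ten or more of its steps keep within that; less far the more downhill that next step is.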